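`C[Si:8](C)(C)[N:3](c1ccccc1F)[CH:6]=[O:7]>>C[Si:8](C)(C)[O:7]/[CH:6]=[N:3]/c1ccccc1F`

`C[Si:8](C)(C)[N:3](c1ccc(C#N)cc1)[CH:6]=[O:7]>>C[Si:8](C)(C)[O:7]/[CH:6]=[N:3]/c1ccc(C#N)cc1`

As drawn, from left to right, either reaction is a 1,3-shift of a silyl group from nitrogen to oxygen.

Both reactions share one reacting core: a trimethylsilyl group, with silicon Si8 bearing three methyl groups, stands on nitrogen N3 of a formamide unit. N3 is bonded to the formyl carbon C6, and C6 carries a hydrogen and a double bond to oxygen O7. The starting molecule of the 2-fluorophenyl member and that of the 4-cyanophenyl member are each a formamide with two substituents on N3: the silyl group and an aryl ring. In both reactions Si8-O7 forms and Si8-N3 breaks. N3-C6 rises to a double bond, and C6-O7 drops to a single bond. C6 keeps its hydrogen throughout. The one group that differs is the aryl group on N3, and N3 is one end of the bond that breaks. That group therefore stands directly on a reacting atom. In the 2-fluorophenyl member a fluorine atom occupies the ring carbon adjacent to the carbon bonded to N3. In the 4-cyanophenyl member a cyano group occupies the ring carbon opposite the carbon bonded to N3. Each product is a trimethylsilyl formimidate: Si8 stands on O7, O7 stands on C6, and C6 is double-bonded to N3, which carries the aryl ring of its member.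

Gaps of 1.0 kcal/mol or less are left uncalled; the energies in both media rest on the geometries optimised in the gas phase; a barrier means, for both members, the height above the reactant at its lowest located minimum; the barriers are given in electronic energy, all of them at B3LYP-D3(BJ)/def2-SVP.

For the 2-fluorophenyl member the barrier in the gas phase is 21.2 kcal/mol, for the 4-cyanophenyl member it is 19.6 kcal/mol: the 4-cyanophenyl member has the lower barrier, by 1.6 kcal/mol.

In a conductor-like polarizable continuum model of acetonitrile, the 2-fluorophenyl member has a barrier of 22.4 kcal/mol and the 4-cyanophenyl member one of 20.3 kcal/mol: the two lie 2.1 kcal/mol apart, and the 4-cyanophenyl member has the lower barrier.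

From the gas phase to the conductor-like model of acetonitrile the 2-fluorophenyl member's barrier moves by +1.2 kcal/mol and the 4-cyanophenyl member's by +0.7 kcal/mol; the gap, the 4-cyanophenyl member's barrier less the 2-fluorophenyl member's, goes from -1.6 kcal/mol to -2.1 kcal/mol: a move of 0.5 kcal/mol.

Over 244 counted pairs, made of 171 reactions of this class, a gap moves by 0.2 kcal/mol in the median where a barrier moves by 0.8 kcal/mol (sizes alone), and by 0.5 kcal/mol or less in eight pairs of ten; counted over the 162 pairs whose gap is called in the gas phase: the same order in the conductor-like model of acetonitrile in 152, the other order in none, too close to call in 10; this pair is one of those counted.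

When a further pair of the class is taken up, the gap in the gas phase carries over to the conductor-like model of acetonitrile as it is, within 0.5 kcal/mol in eight cases of ten; a single barrier is another matter: its median move, 0.8 kcal/mol, is at least twice the gap's, 0.2 kcal/mol; the 0.5 kcal/mol comes from the spread of the gaps' moves and says nothing of the error of the continuum model.

This pair's own move of the gap, 0.5 kcal/mol, lies within the 0.5 kcal/mol that covers eight cases of ten; the pair's order holds: the 4-cyanophenyl member has the lower barrier in the gas phase and in the conductor-like model of acetonitrile.

How often such an estimate holds was counted on some computed cases of the class; for further cases it may hold less often.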